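Take nothing on trust, and begin with the two reactants as drawn, each bond in its place: `CC(=O)[CH:6]=[N+:1]=[N-:4].C[C:2](Oc1ccccc1)=[CH2:5]>>CC(=O)[C@@H:6]1[N:1]=[N:4][CH2:5][C@:2]1(C)Oc1ccccc1`. The step drawn here, read from left to right, is a 1,3-dipolar cycloaddition of a diazo compound to an alkene.

Read the left side atom by atom. C6 carries one hydrogen and the carbonyl group, and a double bond joins it to N1. N1 bears the formal plus charge and is doubly bonded to the terminal N4, which bears the formal minus charge. In the partner, a double bond joins C2 to C5. C5 is a methylene end, and C2 carries a methyl group and the oxygen of the phenoxy group.

Now the right side. A ring of five atoms has appeared, running C6, N1, N4, C5, C2 and back to C6. Two bonds form, C6-C2 and N4-C5. C6-N1 drops to a single bond, and so does C2-C5. C2 now carries the methyl group and the phenoxy oxygen on a ring carbon, and C6 keeps its hydrogen and the carbonyl group.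

That much is connectivity, and a drawing gives nothing beyond it: no distance, no energy. Those have to come from the calculation, and they need a convention: energies are given in electronic energy at B3LYP-D3(BJ)/def2-SVP in the gas phase and a barrier is counted from the complex of the two partners, unless something else is named. For the bonds, bond orders are Wiberg bond orders in the IAO basis.

So what do C6-C2 and N4-C5 look like on the way up? In the computed path, at 26% of the stretch of the path in which the bonds change, the electronic energy at B3LYP-D3(BJ)/def2-SVP in the gas phase is 23.4 kcal/mol above the complex of the two partners, with C6-C2 at 2.39 Å (bond order 0.18), N4-C5 at 2.27 Å (0.21).

Where does the transition state lie? The transition state lies at 43% of the stretch of the path in which the bonds change.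

And how high does it stand? The calculation finds a barrier that comes to 26.4 kcal/mol above the complex of the two partners, in electronic energy at B3LYP-D3(BJ)/def2-SVP in the gas phase, beside a barrier that comes to 29.1 kcal/mol above the complex of the two partners, in electronic energy at ωB97M-V/def2-TZVP//B3LYP-D3(BJ)/def2-SVP in the gas phase.

How far have the two forming bonds come at that saddle point? At the transition state the two forming bonds stand, on average, at 39% of their change in bond order; under 40% counts as early and over 60% as late, so it is early; the per cent of the stretch measures something else, the place on the way.

What do C6-C2 and N4-C5 show at the next point of the path? Along the computed path, at 50% of the stretch of the path in which the bonds change, the electronic energy at B3LYP-D3(BJ)/def2-SVP in the gas phase is 25.7 kcal/mol above the complex of the two partners, with C6-C2 at 2.15 Å (bond order 0.45), N4-C5 at 2.05 Å (0.51).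

At 50% of that stretch the path is not yet at its end: the energy there lies 38.7 kcal/mol above the minimum at the product end of the path. The calculation gives a -13.0 kcal/mol reaction energy between the minima at the two ends of the path, in electronic energy at B3LYP-D3(BJ)/def2-SVP in the gas phase.

Do C6-C2 and N4-C5 change one after the other, or together? Along the path N4-C5 and C6-C2 change together. The path runs in one stage. Checked bond by bond, C6-C2 reaches half of its change at 52% of the stretch of the path in which the bonds change, and N4-C5 reaches half of its change at 49% of that stretch. With the geometries unchanged, a better level, ωB97M-V/def2-TZVP, gives this step a reaction energy of -21.7 kcal/mol.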